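Given `c1c2c(c(cn2C)[C:3](=[CH2:2])c2cc(C)nc3ccccc32)ccc1OC.C[N:5](C)[CH2:1]>>c1ccc2nc(C)cc([C:3](c3cn(C)c4cc(OC)ccc34)[CH2:2][CH2:1][N:5](C)C)c2c1`, the forecaster reasoned that attack of C1 on C2 would place the unpaired electron on C3, where the indole and the quinoline ring could both delocalise it. The drawing shows an attack of a carbon radical on the methylene end of a vinyl arene. The new sigma bond and the extended delocalisation should make the step clearly exothermic, and that should favour an early transition state. The forecaster thought the dimethylamino lone pair would feed the singly occupied orbital at C1 and make the radical strongly nucleophilic. The quinoline ring was expected to be electron-poor and to lower the acceptor orbital of the alkene. This polar match should reduce the intrinsic barrier. The methoxyindole was expected to work somewhat against it and should still help stabilise the developing radical. Attack at the methylene carbon C2 should meet scant direct resistance. Two costs should keep the barrier from vanishing. The aminomethyl radical would have to pyramidalise and give up some lone-pair delocalisation. The two aryl groups were expected to twist out of the alkene plane, and that twist should leave benzylic conjugation only partly available at an early transition state. Dispersion contact between the radical and the large aromatic surface should bind the two partners in the gas phase, and that binding should be largely lost or reorganised at the saddle point. The forecaster reasoned that this loss would add to the barrier counted from the bound pair. An early transition state should also keep the forming C2-C1 bond long.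

Behind both energies and geometries stands OrbMol v2, a neural network potential. Gas-phase electronic energy is meant, measured from the complex of both partners. This step shows a barrier of 5.4 kcal/mol. The blind guess of 7.0 kcal/mol for the barrier lies 1.6 kcal/mol over the calculated value. Over the whole step the computation finds a -24.3 kcal/mol reaction energy, from one end of the path to the other. As drawn, C2-C1 forms and C2-C3 turns into a single bond. The alkene carbons appear with a C2-C3 distance of 1.33 Å at the start of the path, C2-C3 at 1.36 Å at the transition state and C2-C3 at 1.50 Å at the path's product end. The carbon-nitrogen bond of the radical has N5-C1 measuring 1.38 Å at the reactant end of the path, N5-C1 at 1.38 Å at the transition state and N5-C1 at 1.45 Å at the product end of the path. For the new bond, the optimised structures have C2-C1 of length 1.56 Å at the product end and C2-C1 at 2.35 Å at the saddle. The guess of 2.33 Å for C2-C1 is 0.02 Å shorter than the calculated value. A single conformer and arrangement of the partners was followed, and a lower one is not ruled out. The potential imitates ωB97M-V with def2-TZVPD.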